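Look at the groups on the reacting atoms in `CO[CH:4]([NH2:5])[CH2:6]O.[NH:2]=[CH2:8]>>[H]/[N:5]=[CH:4]\OC.O[CH2:6][CH2:8][NH2:2]`: on the left, C4 carries a methoxy group, one hydrogen and the amino nitrogen N5, and its neighbour C6 is a methylene carbon with a hydroxyl group. In the partner, C8 is a methylene end and N2 bears one hydrogen. A carbon-carbon bond forms, a hydrogen-nitrogen bond forms, a carbon-carbon bond breaks, a hydrogen-nitrogen bond breaks, a carbon-nitrogen single bond becomes a double bond and a carbon-nitrogen double bond becomes a single bond: this step and the other members of its class, steps that start from two molecules, taken from a public data set and computed anew, share this pattern of bonds. Membership goes by the changing bonds and by which of them share an atom, not by what else the molecules bear; the largest member has 10 non-hydrogen atoms.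

What are you looking at here? The left-hand molecule is an open chain in which one carbon holds both an ether oxygen and an amine nitrogen, and the partner is an imine with two non-hydrogen atoms. Neither contains a ring. Which hydrogen changes partners? It is H5, one of the two hydrogens on N5: H5-N5 breaks and N2-H5 forms. And the carbon skeleton? C6-C4 breaks and C6-C8 forms, and the hydroxyl-bearing carbon passes from C4 to the methylene end of the imine. C4-N5 rises to a double bond, and C8-N2 drops to a single bond. At the saddle point, the reacting atoms C4, C6, C8, N2, H5 and N5 form a ring of six atoms. What do you have on the right? Two molecules: in one, C4 bears the methoxy group and a double bond to N5; in the other, a new two-carbon chain runs from the hydroxyl group on C6 to the amino group on C8.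

Both barriers count from the separated molecules, at B3LYP-D3(BJ)/def2-SVP, with geometries and harmonic frequencies of that level, as ideal gases at 298.15 K and 1 atm each; in this class two molecules meet at the saddle point. Zero-point energy, thermal enthalpy and entropy all change on the way up; the first two changes, and minus the temperature times the third, make the electronic barrier a free energy of activation. A correction of +8.7 kcal/mol leads from this step's barrier of 65.2 kcal/mol in electronic energy to 73.9 kcal/mol in free energy. Two molecules become one unit at the saddle point, so free motion turns into vibration: the entropy term alone comes to +11.0 kcal/mol. In the 91 steps counted for this class the median correction is +10.5 kcal/mol, four in five from +8.4 kcal/mol to +11.7 kcal/mol; this step's correction lies inside that range. An estimate for a further step of the class: its electronic barrier and 10.5 kcal/mol on top, give or take 2.1 kcal/mol; at least four counted steps in five bear that out. The rule's answer for this step is 75.7 kcal/mol, the calculated barrier 73.9 kcal/mol; they part by 1.8 kcal/mol: inside the margin. With the geometries unchanged, a better level, ωB97M-V/def2-TZVP, gives this step an electronic barrier of 76.0 kcal/mol.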